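Start with what sits at the reacting atoms in `N#C/[CH:6]=[CH:3]/[CH:8]=[CH2:2].C[C:5](c1ncco1)=[S:4]>>C[C@:5]1(c2ncco2)[CH2:2][CH:8]=[CH:3][C@H:6](C#N)[S:4]1`. The first molecule is an open-chain diene with C2 and C6 at its two ends: C2 is a methylene end, while C6 carries one hydrogen and the cyano group. The second molecule is a thioketone. Its thiocarbonyl carbon C5 carries a methyl group and an oxazole ring, attached through the ring carbon between nitrogen and oxygen, and is double-bonded to S4. The step drawn here, read from left to right, is a hetero-Diels-Alder reaction of a diene with a thiocarbonyl compound. Two bonds form: C2-C5 joins the methylene end to the thiocarbonyl carbon, and C6-S4 joins the cyano-bearing carbon to sulfur. C5-S4 drops to a single bond. C2-C8 and C3-C6 each drop to a single bond, and C8-C3 rises to a double bond. New in the product is a six-membered ring with one sulfur atom, in which S4 links C5 and C6. C5 is now a quaternary carbon, and both C5 and C6 are drawn as stereocentres. Both barriers are electronic energies in the gas phase, counted from the separated molecules, on geometries from B3LYP-D3(BJ)/def2-SVP. At B3LYP-D3(BJ)/def2-SVP this step's barrier is 8.7 kcal/mol, at ωB97M-V/def2-TZVP 14.0 kcal/mol: a move by +5.3 kcal/mol. Its class, 148 steps computed alike, has a median of +6.1 kcal/mol for that change, with eight of ten from +3.9 kcal/mol to +7.2 kcal/mol: this step lies inside that span. For a next step of this class computed alike, add the class's median to its barrier at B3LYP-D3(BJ)/def2-SVP and allow 2.2 kcal/mol either way for the barrier at ωB97M-V/def2-TZVP: in eight of ten cases or more a counted step stayed within the allowance. The bare distance between this step's two barriers is 5.3 kcal/mol; adding the median gives 14.8 kcal/mol and leaves 0.8 kcal/mol: within the allowance. This step is not among the 148 steps counted.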